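Start with what is drawn. The furan `Br[c:6]1[cH:5][cH:7]o[cH:8]1` carries a bromine on C6, and C6 sits between C5 and C8. Both C7 and C8 are bonded to the ring oxygen, and each bears a hydrogen. The alkene `CS(=O)(=O)[C:2](C)=[CH2:3]` has a methyl group and a methylsulfonyl group on C2, while C3 is a plain methylene end. In the product `CS(=O)(=O)[C@@:2]1(C)[C@H:7]2O[C@H:8]([C:6](Br)=[CH:5]2)[CH2:3]1` C7 is joined to C2 and C8 to C3, so C7-C2 forms and C8-C3 forms, and the oxygen becomes a bridge between C7 and C8. C2-C3 drops to a single bond. Inside the old furan, C5-C7 and C6-C8 drop to single bonds, and C5-C6 rises to a double bond that still carries the bromine. The methylene end thus lands on the carbon next to the brominated one.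

At the saddle point the reacting atoms form a ring of six atoms, and the approach is exo. The geometries of the saddle point and of the minima on both sides were optimised at B3LYP-D3(BJ)/def2-SVP.

How high is the climb for these two molecules, and how much does the number depend on the level that is named with it? A word on bookkeeping comes before any energy: energies are given in electronic energy at B3LYP-D3(BJ)/def2-SVP in the gas phase, unless something else is named, and a barrier is counted from the separated molecules.

For the geometry's own level the result is a barrier in electronic energy above the separated molecules at B3LYP-D3(BJ)/def2-SVP in the gas phase that comes to 11.8 kcal/mol. The step ends with a -17.5 kcal/mol reaction energy in electronic energy between the separate, relaxed molecules of the two sides at B3LYP-D3(BJ)/def2-SVP in the gas phase.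

What happens when the dispersion term is left out? A single point then shows a barrier in electronic energy above the separated molecules at B3LYP/def2-SVP//B3LYP-D3(BJ)/def2-SVP in the gas phase that comes to 23.1 kcal/mol. Put as a difference, at B3LYP-D3(BJ)/def2-SVP, in electronic energy, the D3(BJ) dispersion term lowers the barrier, counted from the separated molecules, by 11.3 kcal/mol.

Next comes the other basis set, where the calculation finds a barrier in electronic energy above the separated molecules at B3LYP-D3(BJ)/def2-TZVP//B3LYP-D3(BJ)/def2-SVP in the gas phase that comes to 17.6 kcal/mol. Against the starting value, in electronic energy in the gas phase, the change from B3LYP-D3(BJ)/def2-SVP to B3LYP-D3(BJ)/def2-TZVP//B3LYP-D3(BJ)/def2-SVP raises the barrier, counted from the separated molecules, by 5.8 kcal/mol. The reaction energy here is a -10.2 kcal/mol reaction energy in electronic energy between the separate, relaxed molecules of the two sides at B3LYP-D3(BJ)/def2-TZVP//B3LYP-D3(BJ)/def2-SVP in the gas phase.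

Then the remaining two levels. One of them yields a barrier in electronic energy above the separated molecules at PBE0-D3(BJ)/def2-SVP//B3LYP-D3(BJ)/def2-SVP in the gas phase that comes to 8.1 kcal/mol, and in electronic energy in the gas phase, the change from B3LYP-D3(BJ)/def2-SVP to PBE0-D3(BJ)/def2-SVP//B3LYP-D3(BJ)/def2-SVP lowers the barrier, counted from the separated molecules, by 3.7 kcal/mol. The other has a barrier in electronic energy above the separated molecules at ωB97X-D/def2-SVP//B3LYP-D3(BJ)/def2-SVP in the gas phase that comes to 14.7 kcal/mol, and in electronic energy in the gas phase, the change from B3LYP-D3(BJ)/def2-SVP to ωB97X-D/def2-SVP//B3LYP-D3(BJ)/def2-SVP raises the barrier, counted from the separated molecules, by 2.9 kcal/mol.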